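The step `[H]/N=[CH:4]\[CH:9](C)/[C:3](O)=[CH:6]/C>>[H]/N=[CH:4]\[CH:6](C)/[C:3](O)=[CH:9]\C` starts from an open chain in which the imine carbon C4, bearing one hydrogen and a doubly bonded nitrogen that carries its own hydrogen, sits on C9, next to the hydroxyl-bearing carbon C3. A carbon-carbon bond forms, a carbon-carbon bond breaks, a carbon-carbon single bond becomes a double bond and a carbon-carbon double bond becomes a single bond: this step and the other members of its class, steps that start from one molecule, taken from two public data sets and computed anew, share this pattern of bonds. For the class it counts which bonds change and which of them share an atom, nothing else in the molecule; no member has more than 10 non-hydrogen atoms. The reactant holds an imine and an enol in one molecule. C9 is a saturated carbon with one hydrogen and one methyl group, and it links C4 to C3. C3 bears the hydroxyl group and is doubly bonded to C6, which has one hydrogen and one methyl group; across the C3-C6 double bond, that methyl group stands trans to C9. C4 and C6 are three bonds apart, linked through C9 and C3. In the step, the C9-C4 bond breaks and the C4-C6 bond forms. The C9-C3 bond rises to a double bond, and the C3-C6 bond drops to a single bond. At the saddle point, C4, C9, C3 and C6 form a ring of four atoms. In the product, an isomer of the reactant, C6 is the saturated carbon and bears C4, while the new double bond joins C3 to C9, whose methyl group stands cis to C6. Measured from the minimum at the reactant end of the path, the two barriers share one level, B3LYP-D3(BJ)/def2-SVP, which also gave geometries and harmonic frequencies; the gas counts as ideal, 1 atm, 298.15 K; in this class one molecule passes through the saddle point. A free energy of activation holds more than the electronic barrier: the changes in zero-point energy and thermal enthalpy, and the entropy change times minus the temperature. A correction of -1.5 kcal/mol leads from this step's barrier of 64.5 kcal/mol in electronic energy to 63.0 kcal/mol in free energy. 812 steps counted for the class: a median correction of -2.1 kcal/mol, four in five between -3.8 kcal/mol and -0.1 kcal/mol; this step's correction lies inside that range. For a further step of the class: its electronic barrier less 2.1 kcal/mol, margin 2.0 kcal/mol: enough in at least four of five counted steps. Here: 62.4 kcal/mol with the median correction, 63.0 kcal/mol by the calculation: 0.6 kcal/mol apart, inside the margin.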